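`C[C:2](=O)[O:5][CH:7](O)O`

C2 in the reactant is a carbonyl carbon that carries a methyl group and a single bond to O5, and O5 in turn is bonded to C7, a carbon bearing two hydroxyl groups and the hydrogen H7: `C[C:2](=O)[O:5][CH:7](O)O>>C[CH:2]=O.O[C:7](O)=[O:5]`. The steps classed with this one are steps that start from one molecule, taken from two public data sets and computed anew; they share one pattern of bonds with it: a carbon-hydrogen bond forms, a carbon-hydrogen bond breaks, a carbon-oxygen bond breaks and a carbon-oxygen single bond becomes a double bond. In the steps of one class the same bonds change and the same ones share an atom; the members have at most 9 non-hydrogen atoms. The reactant is the monoacetate ester of methanetriol, with O5 as the ester oxygen. C2 holds two oxygens, O5 and the carbonyl oxygen, and it bears no hydrogen. C7 holds three oxygens, O5 and the two hydroxyl oxygens, and H7 is the one hydrogen on that carbon. The C2-O5 bond breaks, which separates the acetyl part from the part around C7, and the H7-C7 bond breaks as well. The C2-H7 bond forms, and C7-O5 rises to a double bond. At the saddle point C2, O5, C7 and H7 make up a ring of four atoms, and each of these atoms stands in two of the four changing bonds. The products are two separate molecules: acetaldehyde, with H7 as the aldehyde hydrogen on C2, and carbonic acid, with O5 as the carbonyl oxygen of C7. The two barriers told here count from the minimum at the reactant end of the path; in this class one molecule passes through the saddle point; all at B3LYP-D3(BJ)/def2-SVP, geometries and harmonic frequencies too, as an ideal gas at 298.15 K and 1 atm. From electronic to Gibbs free energy a barrier adds three changes: zero-point energy, thermal enthalpy, and entropy times minus the temperature. -2.4 kcal/mol: that is the correction of this step, whose barrier is 60.6 kcal/mol in electronic energy and 58.2 kcal/mol in free energy. Over 63 counted steps of the class: a median correction of -4.1 kcal/mol, -5.7 kcal/mol to -2.8 kcal/mol for four in five; this step's correction lies over that range. For a further step of the class: its electronic barrier less 4.1 kcal/mol, margin 1.6 kcal/mol: enough in at least four of five counted steps. Here: 56.5 kcal/mol with the median correction, 58.2 kcal/mol by the calculation: 1.7 kcal/mol apart, outside the margin.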